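`Clc1ccccc1[C:1]#[N+:3][O-:5].N#C[C:6]#[C:2]C#N`

Five atoms make up the ring in which the bonds change: C1, N3 and O5 of the nitrile oxide `[O-][N+]#Cc1ccccc1Cl`, and C6 and C2 of the alkyne `N#CC#CC#N`. Written with labels on the reacting atoms, the step is `Clc1ccccc1[C:1]#[N+:3][O-:5].N#C[C:6]#[C:2]C#N>>N#C[c:6]1[c:1](-c2ccccc2Cl)[n:3][o:5][c:2]1C#N`. The step drawn here, read from left to right, is a 1,3-dipolar cycloaddition of a nitrile oxide to an alkyne. In the nitrile oxide, C1 carries a phenyl ring with a chlorine atom in the ortho position and is triply bonded to N3, which holds a formal positive charge. O5 is singly bonded to N3 and holds the formal negative charge. In the alkyne, C6 and C2 are joined by a triple bond, and each of these two carbons bears one cyano group. The drawn product `N#C[c:2]1[o:5][n:3][c:1](-c2ccccc2Cl)[c:6]1C#N` contains a five-membered ring, and going around it one meets C1, N3, O5, C2 and C6 in that sequence. The phenyl ring stays on C1, and the cyano groups stay on C6 and C2. Two bonds form, C1-C6 and O5-C2, and each links one end of the unit made of C1, N3 and O5 to one carbon of the alkyne. The links C1-N3, C6-C2 and N3-O5 remain between the same atoms. Nothing leaves: all atoms of both reactants reappear in the product.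

The charges are IAO charges and the bond orders are of Wiberg's kind, in the IAO basis. What follows is electronic energy at B3LYP-D3(BJ)/def2-SVP in the gas phase, with each barrier counted from the complex of the two partners, wherever nothing else is named. The path runs in one stage. On the climb, the atoms to look at are C1 with C6 and O5 with C2. 24% into the stretch of the path in which the bonds change, the electronic energy at B3LYP-D3(BJ)/def2-SVP in the gas phase stands at 14.5 kcal/mol above the complex of the two partners; C1-C6 is 2.31 Å long (bond order 0.19), O5-C2 is 2.24 Å long (0.19). Where does the transition state lie? 31% of the stretch of the path in which the bonds change lies before the transition state. How high is the barrier? The calculation gives a barrier of 14.9 kcal/mol in electronic energy above the complex of the two partners at B3LYP-D3(BJ)/def2-SVP in the gas phase. Beside it stands a barrier of 15.1 kcal/mol in electronic energy above the complex of the two partners at ωB97M-V/def2-TZVP//B3LYP-D3(BJ)/def2-SVP in the gas phase. How far have the two forming bonds come at the transition state? At the transition state the two forming bonds stand, on average, at 21% of their change in bond order; under 40% counts as early and over 60% as late, so it is early; the per cent of the stretch measures something else, the place on the way. Beyond the saddle point, the bonds to read are again C1-C6 and O5-C2. 96% into the stretch of the path in which the bonds change, the electronic energy at B3LYP-D3(BJ)/def2-SVP in the gas phase stands at 46.1 kcal/mol below the complex of the two partners; C1-C6 is 1.51 Å long (bond order 1.11), O5-C2 is 1.48 Å long (1.02). From the point at 96% of that stretch the energy has 18.5 kcal/mol yet to fall to the minimum at the product end of the path. The whole step has a -64.6 kcal/mol reaction energy in electronic energy between the minima at the two ends of the path at B3LYP-D3(BJ)/def2-SVP in the gas phase. With the geometries unchanged, a better level, ωB97M-V/def2-TZVP, gives this step a reaction energy of -75.9 kcal/mol.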